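Start with what sits on the reacting carbons of `COC/[CH:2]=[CH:1]/COC/[CH:8]=[CH:3]/[CH:9]=[CH2:5]`. C8, C3, C9 and C5 make up a butadiene unit with an open methylene end at C5. C1 and C2 are the two carbons of a disubstituted alkene. C2 carries a methoxymethyl group. C1 is tied to C8 through a methylene, an oxygen and a second methylene, so both partners belong to one chain. C5-C2 forms and C8-C1 forms, C9-C3 rises to a double bond, and C5-C9, C3-C8 and C2-C1 each drop to a single bond. The product `COC[C@H]1CC=C[C@@H]2COC[C@H]12` has a cyclohexene fused to a five-membered ether ring, and the transition state has the cis shape.

The forecaster reasoned that neither partner is electronically activated, since the ether oxygens stand one carbon away from the reacting carbons. It reasoned that the barrier should be that of a plain thermal cycloaddition. The tether was expected to help a little by preorganising the chain, while folding it and the contact of the methoxymethyl group with the diene would cost a little. For the reaction energy the forecaster argued that trading two pi bonds for two sigma bonds should release a good deal of energy, and that the fused rings would take back only a small part of it.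

A word on bookkeeping: barriers are counted from the reactant at its lowest located minimum; unless something else is named they are given in electronic energy, in the gas phase, at ωB97M-V/def2-TZVP//B3LYP-D3(BJ)/def2-SVP. For the climb the calculation gives a barrier in electronic energy above the reactant at its lowest located minimum at ωB97M-V/def2-TZVP//B3LYP-D3(BJ)/def2-SVP in the gas phase that comes to 25.6 kcal/mol. On that height, the blind forecast of 24.0 kcal/mol for the barrier in electronic energy above the reactant at its lowest located minimum at ωB97M-V/def2-TZVP//B3LYP-D3(BJ)/def2-SVP in the gas phase lies 1.6 kcal/mol under the calculated value and counts as a hit. The product side comes out as a -41.7 kcal/mol reaction energy in electronic energy between the separate, relaxed molecules of the two sides at ωB97M-V/def2-TZVP//B3LYP-D3(BJ)/def2-SVP in the gas phase. The blind forecast of -36.0 kcal/mol for the reaction energy in electronic energy between the separate, relaxed molecules of the two sides at ωB97M-V/def2-TZVP//B3LYP-D3(BJ)/def2-SVP in the gas phase lies 5.7 kcal/mol over the calculated value.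

Now the same saddle point in other kinds of energy. With vibrations at their zero level, going from electronic energy to electronic energy with zero-point energy at B3LYP-D3(BJ)/def2-SVP in the gas phase moves the barrier, counted from the reactant at its lowest located minimum, by 0.8 kcal/mol, which counts as about the same. The enthalpy of activation is the heat content of the transition state minus that of the reactant, thermal energy included. Here going from electronic energy to enthalpy at B3LYP-D3(BJ)/def2-SVP in the gas phase moves the barrier, counted from the reactant at its lowest located minimum, by 0.5 kcal/mol, which counts as about the same. Next comes a barrier in free energy (harmonic, 1 atm) above the reactant at its lowest located minimum at ωB97M-V/def2-TZVP//B3LYP-D3(BJ)/def2-SVP in the gas phase that comes to 28.9 kcal/mol. With the soft vibrations handled differently, the result is a barrier in free energy (low modes after Grimme, 1 atm) above the reactant at its lowest located minimum at ωB97M-V/def2-TZVP//B3LYP-D3(BJ)/def2-SVP in the gas phase that comes to 28.1 kcal/mol. Changing the standard state leaves a barrier in free energy (low modes after Grimme, 1 M) above the reactant at its lowest located minimum at ωB97M-V/def2-TZVP//B3LYP-D3(BJ)/def2-SVP in the gas phase that comes to 28.1 kcal/mol.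

The starting point of the count is the remaining choice, and the path itself yields a barrier in electronic energy above the minimum at the reactant end of the path at ωB97M-V/def2-TZVP//B3LYP-D3(BJ)/def2-SVP in the gas phase that comes to 23.3 kcal/mol.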